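I start from the drawing: `C[Si](C)(C)C[C:3]#[N+:5][CH-:1][C:6](C#N)=[CH2:7]>>C[Si](C)(C)C[C:3]1=[N:5][CH:1]=[C:6](C#N)[CH2:7]1`. On the left, C3 carries a trimethylsilylmethyl group and a triple bond to N5, which bears a formal plus charge. The silicon atom stands one carbon away from C3. N5 is joined to C1, a carbon with one hydrogen and a formal minus charge. C1 is joined to C6. C6 carries a cyano group and a double bond to C7, a methylene end. So the cyano group sits next to one end of the new bond, and the silyl-bearing chain sits on the other end.

On the right, C3 and C7 are bonded, so a ring closes. The product holds a five-membered ring. As drawn, from left to right, this step is a 1,5-electrocyclisation of a C-vinyl nitrile ylide.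

The one bond that forms is C3-C7. As drawn, C1-C6 rises to a double bond and C6-C7 drops to a single bond. C3-N5 is triple on the left and double on the right. I have my questions now. How close are the two ends at the transition state? How far has each bond travelled there? Which end carries negative charge? How high is the climb?

I take the distance. The optimised structure has a C3-C7 distance of 2.45 Å at the transition state, against a C3-C7 distance of 1.51 Å at the product end of the path.

Now the bond orders. Charges are IAO charges and bond orders are Wiberg bond orders in the IAO basis, at B3LYP-D3(BJ)/def2-SVP. The new bond shows a C3-C7 bond order of 0.32 at the transition state. C3-C7 has covered 24% of the way to its product bond order. Along the chain from C1 to C7, I find a C1-C6 bond order of 1.28 and a C6-C7 bond order of 1.49. Toward nitrogen, the structure has a C3-N5 bond order of 1.89.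

Next, the two ends of the new bond. The calculation starts from a charge of -0.30 e on C7 at the reactant end of the path and a charge of 0.01 e on C3. Then comes a charge of -0.32 e on C7 at the transition state, with a charge of 0.08 e on C3.

Where does this point lie between reactant and product? The transition state is early. Does the path break into separate stages? The path has a single stage.

I turn to the energies. Here the level is B3LYP-D3(BJ)/def2-TZVP//B3LYP-D3(BJ)/def2-SVP in the gas phase, energies are told in electronic energy and a barrier is measured from the minimum at the reactant end of the path, save where something else is named. How high is the climb? The calculation gives a 10.2 kcal/mol barrier in electronic energy above the minimum at the reactant end of the path at B3LYP-D3(BJ)/def2-TZVP//B3LYP-D3(BJ)/def2-SVP in the gas phase. Where does the step end? It ends with a reaction energy of -43.0 kcal/mol in electronic energy between the minima at the two ends of the path at B3LYP-D3(BJ)/def2-TZVP//B3LYP-D3(BJ)/def2-SVP in the gas phase. On the same geometries the more reliable ωB97M-V/def2-TZVP gives this step a reaction energy of -52.2 kcal/mol.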